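`CO[B:7](OC)[CH2:4][C:1](C1CCC1)=[O:3]`

Boron B7 carries two methoxy groups and sits on the methylene carbon C4. Next to C4 stands the carbonyl carbon C1, which bears a cyclobutyl ring and a double bond to oxygen O3. The reaction as drawn is `CO[B:7](OC)[CH2:4][C:1](C1CCC1)=[O:3]>>CO[B:7](OC)[O:3][C:1](C1CCC1)=[CH2:4]`.

As drawn, from left to right, this step is a 1,3-shift of boron from carbon to oxygen in an alpha-boryl ketone.

What must change can be read off the two sides. B7-O3 forms and B7-C4 breaks. C1-O3 drops to a single bond, and C4-C1 rises to a double bond. On the right, B7 has three oxygen atoms around it, and C4 is a methylene end on C1.

What should these atoms do? The forecaster reasoned that the methoxy groups would temper the Lewis acidity of boron, but that the carbonyl oxygen could still coordinate to it. It argued that a boron-oxygen bond would be much stronger than a boron-carbon bond. That gain should pull the transition state toward the reactant side and make it early. The forecaster expected O3 to start binding to B7 before B7-C4 had stretched much, so the forming bond should lead. Both partial bonds would be present at one transition state, reached in a single stage. The forecaster reasoned that the energy released and the pre-organized ketone would keep the barrier down.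

Now to the path. Barriers are counted from the minimum at the reactant end of the path; unless something else is named they are given in electronic energy, in the gas phase, at B3LYP-D3(BJ)/def2-SVP. In the same way, the bond orders are of Wiberg's kind, in the IAO basis and the charges are IAO charges.

The two bonds to watch are those at boron, B7-O3 and B7-C4. At 1% of the stretch of the path in which the bonds change the electronic energy at B3LYP-D3(BJ)/def2-SVP in the gas phase is 11.2 kcal/mol above the minimum at the reactant end of the path, with B7-O3 at 2.25 Å (bond order 0.10), B7-C4 at 1.61 Å (0.89).

Where does the transition state lie? The transition state comes at 40% of the stretch of the path in which the bonds change. Look again at B7-O3 and B7-C4: at 40% of the stretch of the path in which the bonds change the electronic energy at B3LYP-D3(BJ)/def2-SVP in the gas phase is 29.1 kcal/mol above the minimum at the reactant end of the path, with B7-O3 at 1.58 Å (bond order 0.65), B7-C4 at 1.89 Å (0.50). The blind forecast that the transition state would be early does not hold: the two forming and breaking bonds have made 53% of their change in bond order at the transition state, on average: by that measure (under 40% early, over 60% late) it is central; where it lies on the way, in per cent of the stretch, is another measure.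

Do the two bonds at boron change together or one after the other? B7-O3 reaches half of its change at 33% of the stretch of the path in which the bonds change, and B7-C4 reaches half of its change at 41% of that stretch. On the sequence, the blind forecast that B7-O3 would change before B7-C4 along the path has the numbers leaning its way: they put B7-O3 ahead, though not by enough on every measure for a firm call. The forecast that the path would run in one stage holds: along the path the bonds change in one stage.

How high is the barrier? The calculation gives a barrier of 26.9 kcal/mol in electronic energy above the minimum at the reactant end of the path at ωB97M-V/def2-TZVP//B3LYP-D3(BJ)/def2-SVP in the gas phase. Beside it stands a barrier of 29.1 kcal/mol in electronic energy above the minimum at the reactant end of the path at B3LYP-D3(BJ)/def2-SVP in the gas phase. The blind forecast of 18.0 kcal/mol for the barrier in electronic energy above the minimum at the reactant end of the path at B3LYP-D3(BJ)/def2-SVP in the gas phase was 11.1 kcal/mol too low.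

At 40% of the stretch of the path in which the bonds change the path is not yet at its end: the energy there lies 39.0 kcal/mol above the minimum at the product end of the path. The step has a reaction energy in electronic energy between the minima at the two ends of the path at B3LYP-D3(BJ)/def2-SVP in the gas phase that comes to -9.9 kcal/mol.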